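`C=C[C:2]#[N+:3][O-:4].CCS(=O)(=O)[C:7]#[N:1]>>C=C[c:2]1[n:3][o:4][c:7](S(=O)(=O)CC)[n:1]1`

`[CH:2]#[N+:3][O-:4].CCS(=O)(=O)[C:7]#[N:1]>>CCS(=O)(=O)[c:7]1[o:4][n:3][cH:2][n:1]1`

Read from left to right, both reactions drawn here are of one class: each is a 1,3-dipolar cycloaddition of a nitrile oxide to a cyano group.

What stays the same in both: the partner, ethylsulfonyl cyanide, with an ethyl group on sulfur, two oxygens on sulfur, and the cyano carbon C7 bonded to sulfur and triple-bonded to N1. The core of the other molecule is also shared: C2 is triple-bonded to N3, which carries the formal plus charge, and N3 is singly bonded to O4, which carries the formal minus charge. In each reaction two bonds form, C2-N1 and O4-C7, and none breaks as drawn. C2-N3 and N1-C7 remain as connections, drawn triple on the reactant side and as ring bonds on the product side. C2, N3, O4, C7 and N1 make up one ring of five atoms, an oxadiazole, with the ethylsulfonyl group on C7. The one change: the vinyl member has a vinyl group on C2, and the hydrogen member has a hydrogen there. The varied group therefore sits directly on an atom that takes a new bond. The vinyl group's carbon-carbon double bond is drawn unchanged. The products are the oxadiazoles bearing that vinyl group or that hydrogen on C2.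

The level and the medium stay the same throughout: B3LYP-D3(BJ)/def2-SVP, in the gas phase; either member's barrier starts from the separated molecules; no structure is optimised anew for the other kind of energy: geometries and harmonic frequencies are those of B3LYP-D3(BJ)/def2-SVP; a gap is called only where it is larger than 1.0 kcal/mol; to get the zero-point-corrected energy, the harmonic vibrations' zero-point energy is added to the electronic energy.

For the vinyl member the barrier in electronic energy is 3.6 kcal/mol, for the hydrogen member it is 7.5 kcal/mol; between the two lies a gap of 3.9 kcal/mol, the vinyl member being the lower.

In the zero-point-corrected energy the barrier is 4.6 kcal/mol for the vinyl member and 9.1 kcal/mol for the hydrogen member, a gap of 4.5 kcal/mol with the vinyl member as the lower.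

With the change of the kind of energy the vinyl member's barrier moves by +1.0 kcal/mol and the hydrogen member's by +1.6 kcal/mol; the gap between the two, counted as the hydrogen member's barrier less the vinyl member's, changes from +3.9 kcal/mol to +4.5 kcal/mol, by 0.6 kcal/mol.

With 60 pairs of 45 reactions of this class counted, the same change of the kind of energy moves a barrier by 0.8 kcal/mol in the median and a pair's gap by 0.3 kcal/mol, sizes without sign; eight of ten gaps move by 0.6 kcal/mol or less; the order that is called in electronic energy, in 44 pairs, stands in the zero-point-corrected energy in 44, is turned round in none and is too close to call in none; this pair is among those counted.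

Turning to a further pair of the class, the estimate of the gap in the zero-point-corrected energy is the gap in electronic energy, to within 0.6 kcal/mol in eight cases of ten; the barriers themselves move at least twice as far: 0.8 kcal/mol in the median against 0.3 kcal/mol; these numbers leave aside how near the harmonic treatment comes to the truth.

This pair's own move of the gap, 0.6 kcal/mol, lies within the 0.6 kcal/mol of eight in ten; the order of the two holds, with the vinyl member the lower in electronic energy as in the zero-point-corrected energy.

How often such an estimate holds was counted on some computed cases of the class; for further cases it may hold less often.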